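Exam question: for the step `CC(C)/[CH:1]=[S+:3]/[O-:8].NC(=O)[CH:6]=[CH2:9]>>CC(C)[C@H:1]1[S:3][O:8][C@@H:6](C(N)=O)[CH2:9]1`, where does the transition state lie on the path, how high is it, and in what sequence do the new bonds change?

Answer: the bonds change in a ring of five atoms: C1, S3, O8, C6 and C9. Of these, C1, S3 and O8 come from `CC(C)/C=[S+]/[O-]`, and C6 and C9 come from `C=CC(N)=O`. The step drawn here, read from left to right, is a 1,3-dipolar cycloaddition of a sulfine (a thiocarbonyl oxide) to an alkene.

The structures can be read directly. In the sulfine, C1 carries the isopropyl group and one hydrogen and is double-bonded to S3. S3 carries the formal positive charge and is bonded to O8, which carries the formal negative charge. In the alkene, C6 carries the amide group and is double-bonded to C9, a methylene end. Two bonds must form: C1-C9 joins the sulfine carbon to the methylene end, and O8-C6 joins the oxygen to the carbon that bears the amide group. C1-S3 drops to a single bond, and C9-C6 drops to a single bond. In the drawn product the ring is closed, the isopropyl group stands on C1, the amide group stands on C6, and the formal charges are gone. The transition state has the endo shape, with the amide carbonyl group s-cis to the C9-C6 double bond.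

Three things stay open. Where on the path does the transition state lie? How high is it? Do C1-C9 and O8-C6 change together or one after the other?

To answer these, the path is read from the reactant end towards the product end, with its energies and bond orders. Energies are given in electronic energy at B3LYP-D3(BJ)/def2-SVP in the gas phase, unless something else is named, and a barrier is counted from the complex of the two partners. Bond orders are Wiberg bond orders in the IAO basis.

Two distances carry the reading, C1-C9 and O8-C6, and each comes with its bond order. Take a point on the climb. At 24% of the stretch of the path in which the bonds change the electronic energy at B3LYP-D3(BJ)/def2-SVP in the gas phase is 9.7 kcal/mol above the complex of the two partners, with C1-C9 at 2.40 Å (bond order 0.17), O8-C6 at 2.53 Å (0.09).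

Now look at the top of the climb, the saddle point of the path. The transition state comes at 45% of the stretch of the path in which the bonds change, and judged by how far the bond changes have come, the transition state is early. The climb to this saddle point is a barrier in electronic energy above the complex of the two partners at B3LYP-D3(BJ)/def2-SVP in the gas phase that comes to 13.4 kcal/mol. Beside it stands a barrier in electronic energy above the complex of the two partners at ωB97M-V/def2-TZVP//B3LYP-D3(BJ)/def2-SVP in the gas phase that comes to 21.0 kcal/mol.

The remaining question concerns the sequence of the two new bonds. Along the path the bonds change in one stage, and along the path C1-C9 changes before O8-C6. In numbers, C1-C9 is half changed at 46% of the stretch of the path in which the bonds change, and O8-C6 is half changed at 68% of that stretch. C1-C9 is further along than O8-C6 at the transition state.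

What remains to look at is the close of the stretch in which the two distances change. At 100% of the stretch of the path in which the bonds change the electronic energy at B3LYP-D3(BJ)/def2-SVP in the gas phase is 22.5 kcal/mol below the complex of the two partners, with C1-C9 at 1.56 Å (bond order 0.98), O8-C6 at 1.57 Å (0.87). The point at 100% of that stretch is not the path's end: its energy stands 14.7 kcal/mol above the minimum at the product end of the path. The step comes with a reaction energy in electronic energy between the minima at the two ends of the path at B3LYP-D3(BJ)/def2-SVP in the gas phase that comes to -37.2 kcal/mol. Oxidised sulfur needs a larger basis than def2-SVP. B3LYP-D3(BJ)/def2-SVP puts this step's reaction energy too low: on the same geometries ωB97M-V/def2-TZVP gives -31.0 kcal/mol.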